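`CCC/[C:2](C)=[S+:6]/[O-:5].C[C:4]#[C:8]c1ncco1`

In both reactions the carbon C2 of `CCC/[C:2](C)=[S+:6]/[O-:5]` bears a propyl and a methyl group and is double-bonded to S6, which carries O5. The alkyne partner has a methyl group on C4. On C8 it has an oxazol-2-yl ring in `C[C:4]#[C:8]c1ncco1` and an ethyl group in `C[C:4]#[C:8]CC`. The changed group sits directly on an atom that gains a bond. The bonds C2-C4 and O5-C8 form, and the new ring holds five atoms: C2, S6, O5, C8 and C4.

The forecaster reasoned that the ethyl group would leave an unactivated alkyne with a high-lying empty orbital. The forecaster judged the ring carbon attached to C8 to be electron-poor. It expected conjugation with the ring to lower and polarize the empty orbital of the alkyne, with the larger coefficient on C4. The forecaster pictured negative character building on C8 and expected the ring to delocalize it. The forecaster assumed that conjugation in the free alkyne would offset part of this gain. The forecaster concluded that the oxazol-2-yl member would have the lower barrier and that the effect would show as a definite gap.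

The level is ωB97M-V/def2-TZVP//B3LYP-D3(BJ)/def2-SVP in the gas phase and the energies are given in electronic energy, unless something else is named; a barrier is counted from the complex of the two partners. On the direction of the effect, the blind forecast that the oxazol-2-yl member would have the lower barrier does not hold: the barrier in electronic energy above the complex of the two partners at ωB97M-V/def2-TZVP//B3LYP-D3(BJ)/def2-SVP in the gas phase for the ethyl member, 31.0 kcal/mol, is lower than that for the oxazol-2-yl member, 33.1 kcal/mol. The blind forecast of 3.0 kcal/mol for the gap by which the oxazol-2-yl member would lie below the other, both barriers taken in electronic energy above the complex of the two partners at ωB97M-V/def2-TZVP//B3LYP-D3(BJ)/def2-SVP in the gas phase, came out 5.1 kcal/mol too large. Across the change at C8, the barrier in electronic energy above the complex of the two partners at ωB97M-V/def2-TZVP//B3LYP-D3(BJ)/def2-SVP in the gas phase of the oxazol-2-yl member lies 2.1 kcal/mol above that of the ethyl member.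

The group stands on C8, the atom that receives O5. The bonds to ask about are O5-C8 and then C2-C4. By bond order is meant the Wiberg bond order in the IAO basis, at B3LYP-D3(BJ)/def2-SVP. For these two bonds, the two members are about the same in the mean share of their change in bond order that the two forming bonds have made, the share of its change in bond order that C2-C4 has made and the share of its change in bond order that O5-C8 has made, all at the transition state. The transition state is early in both members. On how evenly the bonds change, the synchronicity at the transition state of the oxazol-2-yl member, 0.76, is smaller than that at the transition state of the ethyl member, 0.90. The step ends in the five-membered ring, and the reaction energy in electronic energy between the minima at the two ends of the path at ωB97M-V/def2-TZVP//B3LYP-D3(BJ)/def2-SVP in the gas phase for the ethyl member, -38.3 kcal/mol, is higher than that for the oxazol-2-yl member, -40.8 kcal/mol. To close, the calculation also gives a barrier for the oxazol-2-yl member of 26.4 kcal/mol in electronic energy above the complex of the two partners at B3LYP-D3(BJ)/def2-SVP in the gas phase and a barrier for the ethyl member of 23.8 kcal/mol in electronic energy above the complex of the two partners at B3LYP-D3(BJ)/def2-SVP in the gas phase.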